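`[CH:9]#[N+:3][CH2-:7].CC(C)(C)[C:4]#[CH:2]>>CC(C)(C)[C:4]1=[CH:2][CH:9]=[N:3][CH2:7]1`

`[CH:9]#[N+:3][CH2-:7].C[Si](C)(C)[C:4]#[CH:2]>>C[Si](C)(C)[C:4]1=[CH:2][CH:9]=[N:3][CH2:7]1`

The pair shown is made of two reactions of a single class: each time, from left to right as drawn, a 1,3-dipolar cycloaddition of a nitrile ylide to an alkyne.

One swap separates the two: the tert-butyl member carries a tert-butyl group where the trimethylsilyl member carries a trimethylsilyl group. Left-hand side, each time: two separate molecules, the nitrile ylide `[CH:9]#[N+:3][CH2-:7]` in both, plus the alkyne, `[CH:2]#[C:4]C(C)(C)C` for the tert-butyl member and `[CH:2]#[C:4][Si](C)(C)C` for the trimethylsilyl member. Right-hand side, each time: one molecule with a five-membered ring, `CC(C)(C)[C:4]1=[CH:2][CH:9]=[N:3][CH2:7]1` for the tert-butyl member and `C[Si](C)(C)[C:4]1=[CH:2][CH:9]=[N:3][CH2:7]1` for the trimethylsilyl member. Two bonds form in both reactions, C9-C2 and C7-C4. No pair of atoms loses its bond outright: the alkyne's triple bond C2-C4 drops to a double bond, and the ylide's carbon-nitrogen triple bond is a double bond on the right-hand side. The swapped group stands on C4 on both sides, directly on an atom whose bonds change.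

The four reaction energies are electronic energies, computed for the gas phase; structures are not part of the comparison: reactants and products are those optimised at B3LYP-D3(BJ)/def2-SVP for both levels; one definition serves both members: right-hand side less left-hand side, taken between the separate, relaxed molecules of the two sides; lower means further towards the negative; at 1.0 kcal/mol or less apart, two reaction energies are too close to call. At B3LYP/def2-SVP the tert-butyl member shows a reaction energy of -85.6 kcal/mol, the trimethylsilyl member one of -80.6 kcal/mol, so that the tert-butyl member lies 5.0 kcal/mol lower. The tert-butyl member's reaction energy at B3LYP-D3(BJ)/def2-SVP amounts to -92.1 kcal/mol, the trimethylsilyl member's to -87.0 kcal/mol: a difference of 5.1 kcal/mol, and the tert-butyl member lies lower. On paper, the trimethylsilyl member's reaction forwards and the tert-butyl member's backwards add up to an exchange, whose energy is the trimethylsilyl member's reaction energy less the tert-butyl member's. On going from B3LYP/def2-SVP to B3LYP-D3(BJ)/def2-SVP the reaction energy of the tert-butyl member shifts by -6.5 kcal/mol, the one of the trimethylsilyl member by -6.4 kcal/mol; the difference reads +5.0 kcal/mol at B3LYP/def2-SVP and +5.1 kcal/mol at B3LYP-D3(BJ)/def2-SVP and so changes by 0.1 kcal/mol. In this class, where 330 pairs of 305 reactions are counted, one reaction energy shifts by 7.0 kcal/mol and a pair's difference by 0.7 kcal/mol (median sizes); in eight pairs out of ten the difference changes by 1.4 kcal/mol at most; a lower member is named at B3LYP/def2-SVP in 218 pairs; at B3LYP-D3(BJ)/def2-SVP that member stays lower in 161, gives way in 1, and the call is too close in 56; this pair was itself counted for the class. If a pair is a new one of this class, the difference at B3LYP-D3(BJ)/def2-SVP can be put equal to the one at B3LYP/def2-SVP, a rule that is off by 1.4 kcal/mol or less eight times out of ten; the lower member stays the lower in 161 of 218 pairs that can be ranked; for a single reaction energy the median shift is 7.0 kcal/mol: at least twice a difference's 0.7 kcal/mol; what is measured is the change of level, not the error of either level. This pair: a change of 0.1 kcal/mol in the difference, within the 1.4 kcal/mol that covers eight pairs in ten; and the tert-butyl member keeps the lower reaction energy from B3LYP/def2-SVP to B3LYP-D3(BJ)/def2-SVP.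

How often such an estimate holds was counted on some computed cases of the class; for further cases it may hold less often.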